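I start with what is drawn: `CC[N:7]=[N+:4]=[N-:9].C[C:5]#[C:3]c1ncco1>>CC[n:7]1[n:4][n:9][c:3](-c2ncco2)[c:5]1C`

On the left stands the azide chain. N7 carries an ethyl group. N4 sits in the middle of the chain and bears the formal plus charge. N9 sits at the open end and bears the formal minus charge. N7-N4 and N4-N9 are both drawn as double bonds. Next comes the alkyne. C5-C3 is the triple bond as drawn. C5 carries a methyl group. C3 carries a heterocycle, joined through the ring carbon that stands between the ring's nitrogen and its oxygen. That heterocycle has five ring atoms. So each end of the triple bond has its own group, and the two groups differ.

As drawn, from left to right, this step is a 1,3-dipolar cycloaddition of an azide to an alkyne.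

Now the right side. N7 is bonded to C5. N9 is bonded to C3. I count two new bonds, N7-C5 and N9-C3. N7, N4, N9, C3 and C5 now stand in one ring. The ethyl group stays on N7 and the methyl group stays on C5, on neighbouring ring atoms. The heterocycle stays on C3, next to N9, and it is drawn alike on both sides. I have the connections. Now I want the path, and I fix my terms.

Unless something else is named, an energy here is an electronic energy at B3LYP-D3(BJ)/def2-SVP in the gas phase, and a barrier is counted from the complex of the two partners. By bond order is meant the Wiberg bond order in the IAO basis, by charge the IAO charge.

I look at N7 and N9 and their partners C5 and C3. At 3% of the stretch of the path in which the bonds change the electronic energy at B3LYP-D3(BJ)/def2-SVP in the gas phase is 16.4 kcal/mol above the complex of the two partners, with N7-C5 at 2.46 Å (bond order 0.08), N9-C3 at 2.55 Å (0.07).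

Where does the transition state lie? The transition state comes at 29% of the stretch of the path in which the bonds change. I read the same two bonds there, N7-C5 and N9-C3. At 29% of the stretch of the path in which the bonds change the electronic energy at B3LYP-D3(BJ)/def2-SVP in the gas phase is 21.6 kcal/mol above the complex of the two partners, with N7-C5 at 2.19 Å (bond order 0.27), N9-C3 at 2.24 Å (0.27).

How high is the climb to that point? The calculation gives a barrier in electronic energy above the complex of the two partners at B3LYP-D3(BJ)/def2-SVP in the gas phase that comes to 21.6 kcal/mol. Beside it stands a barrier in electronic energy above the complex of the two partners at ωB97M-V/def2-TZVP//B3LYP-D3(BJ)/def2-SVP in the gas phase that comes to 24.2 kcal/mol.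

How far have the bond changes come at the transition state? Judged by how far the bond changes have come at the transition state, 21% on average (under 40% early, over 60% late), the transition state is early; the per cent of the stretch says where it lies on the way, which is another measure.

And how do N7-C5 and N9-C3 compare at that point? At the transition state, N7-C5 and N9-C3 are about equally far along.

Do they change together or one after the other along the path? Along the path N9-C3 and N7-C5 change together. I check each of the two bonds once more. N7-C5 reaches half of its change at 56% of the stretch of the path in which the bonds change, and N9-C3 reaches half of its change at 55% of that stretch. The path has a single stage.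

The point at 29% of the stretch of the path in which the bonds change is not the path's end: its energy stands 92.1 kcal/mol above the minimum at the product end of the path. Over the path as a whole, the calculation finds a reaction energy in electronic energy between the minima at the two ends of the path at B3LYP-D3(BJ)/def2-SVP in the gas phase that comes to -70.5 kcal/mol.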